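Which atoms of this azide and this alkene join up, and what can I say about the barrier of that step?

Let us read the groups off the drawing. In the azide `COC(=O)[N:3]=[N+:1]=[N-:7]`, N3 carries a methoxycarbonyl group, and N7 is the bare end of the chain N3, N1, N7. In the alkene `CC(=O)[C:4](C)=[CH2:9]`, C4 carries a methyl group and an acetyl group, while C9 is a methylene end. The product is `COC(=O)[N:3]1[N:1]=[N:7][C@:4](C)(C(C)=O)[CH2:9]1`.

As drawn, from left to right, this step is a 1,3-dipolar cycloaddition of an azide to an alkene.

Now the atoms. Two bonds form: N3-C9 joins the substituted nitrogen to the methylene end, and N7-C4 joins the bare nitrogen to the carbon with the two groups. C9-C4 drops to a single bond, and N3-N1 drops to a single bond as well. The azide has a formal plus on N1 and a formal minus on N7; the product is drawn with neither, and with a double bond between N1 and N7. N3, N1, N7, C4 and C9 make up the five-membered ring of the product, in which C4 is a stereocentre. At the saddle point, the non-reacting carbonyl group on C4 is s-cis: its oxygen lies on the same side of its bond to C4 as the double bond C9-C4.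

The structures are the gas-phase ones throughout, and a solvent model is laid on them in single-point calculations; a barrier is counted from the separated molecules; the barriers told here are electronic energies, all at B3LYP-D3(BJ)/def2-SVP. This step's barrier is 12.1 kcal/mol in the gas phase and 12.8 kcal/mol in a conductor-like polarizable continuum model of toluene, and the shift is +0.7 kcal/mol. Across the 759 steps counted in this class, eight of ten shifts lie from +0.4 kcal/mol to +1.6 kcal/mol, around a median of +0.9 kcal/mol; this step is one of the counted; it lies within that span. With a further step of the class in view, add 0.9 kcal/mol to its barrier in the gas phase to estimate the one in the conductor-like model of toluene, the margin being 0.7 kcal/mol (so far does the span reach from its median); no error of a continuum model is in that margin, only the spread of the shift; the margin of this class is larger than half of its median shift (0.7 kcal/mol against 0.9 kcal/mol): in eight of ten counted steps the barrier shifts the same way, by +0.4 kcal/mol at one end and +1.6 kcal/mol at the other. Taking this step as the case, 12.1 kcal/mol plus 0.9 kcal/mol is 13.0 kcal/mol; the calculation in the conductor-like model of toluene gives 12.8 kcal/mol, and that leaves 0.2 kcal/mol, inside the margin; had nothing been added, 0.7 kcal/mol would lie between the two. With the geometries unchanged, a better level, ωB97M-V/def2-TZVP, gives this step a gas-phase barrier of 19.6 kcal/mol.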